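`N#Cc1ccc(-c2cn[c:8]([N:1]=[N+:5]=[N-:9])[n:3]c2)cc1>>N#Cc1ccc(-c2cn[c:8]3[n:1][n:5][n:9][n:3]3c2)cc1`

`c1ccc(-c2cn[c:8]([N:1]=[N+:5]=[N-:9])[n:3]c2)cc1>>c1ccc(-c2cn[c:8]3[n:1][n:5][n:9][n:3]3c2)cc1`

One class holds both reactions shown: taken from left to right as drawn, either one is an azide-tetrazole ring closure.

One swap separates the two structures: the 4-cyanophenyl member carries a cyano group where the phenyl member carries a hydrogen atom. Each left-hand side is an azide: a chain of three nitrogens, N1, N5 and N9, hangs from C8 of a six-membered ring that holds two ring nitrogens. N3 is one of these, right beside C8. Across that ring from C8 stands the benzene ring of the member's aryl group. Each right-hand side has the same atoms, now arranged with the open chain gone and a second ring in its place.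

The new bond, in both members, is N3-N9. It closes a ring through C8, N1, N5, N9 and N3. That new ring is five-membered, with four nitrogens and one carbon, and it shares an edge with the six-membered ring. No bond breaks in either member. On the left-hand side, C8-N1 joins the chain to the six-membered ring and N5-N9 is the end of the chain; on the right-hand side, both are bonds of the new ring.

The cyano group sits on no atom whose bonds change and next to none. It stands further off, on the benzene ring, para to the bond that links this ring to the six-membered ring, and it has that place on the left-hand side and on the right-hand side.

Either member's reaction energy is a difference between the reactant and the product, each at its lowest located minimum: right-hand side less left-hand side; two reaction energies within 1.0 kcal/mol of each other are too close to call; otherwise the more negative one is named as the lower; the reaction energies compared are electronic ones, for the gas phase; at neither level is a structure relaxed again: reactants and products stand as optimised at B3LYP-D3(BJ)/def2-SVP.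

The 4-cyanophenyl member's reaction energy at B3LYP-D3(BJ)/def2-SVP amounts to 7.2 kcal/mol, the phenyl member's to 6.1 kcal/mol; the phenyl member's reaction energy is the lower of the two, by 1.1 kcal/mol.

The 4-cyanophenyl member has a reaction energy of 7.2 kcal/mol at B3LYP-D3(BJ)/def2-TZVP, the phenyl member one of 6.0 kcal/mol: the phenyl member is lower in reaction energy by 1.2 kcal/mol.

On paper, the phenyl member's reaction forwards and the 4-cyanophenyl member's backwards add up to an exchange, whose energy is the phenyl member's reaction energy less the 4-cyanophenyl member's.

The shifts from B3LYP-D3(BJ)/def2-SVP to B3LYP-D3(BJ)/def2-TZVP are 0.0 kcal/mol (the 4-cyanophenyl member) and -0.1 kcal/mol (the phenyl member): the difference goes from -1.1 kcal/mol to -1.2 kcal/mol, a change of 0.1 kcal/mol.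

Within the class (447 counted pairs from 391 reactions), 0.1 kcal/mol is the median size of a difference's change, 0.1 kcal/mol that of a reaction energy's shift; in eight pairs out of ten the change is 0.3 kcal/mol or less; for the 162 pairs that can be ranked at B3LYP-D3(BJ)/def2-SVP, the ranking at B3LYP-D3(BJ)/def2-TZVP is the same in 153, reversed in none and too close to call in 9; this pair is one of the pairs counted for the class.

In the case of one more pair from this class, take the difference at B3LYP-D3(BJ)/def2-TZVP to be its value at B3LYP-D3(BJ)/def2-SVP: within 0.3 kcal/mol of that value eight times out of ten; in 153 of the 162 ranked pairs the lower member stays the same; for a single reaction energy the median shift, 0.1 kcal/mol, is not above the 0.1 kcal/mol by which a difference changes; agreement between the two settings is counted; the accuracy of either level is a separate matter.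

Held against that rule, this pair's difference changes by 0.1 kcal/mol, within the rule's 0.3 kcal/mol; the phenyl member stays the lower member, at B3LYP-D3(BJ)/def2-SVP and at B3LYP-D3(BJ)/def2-TZVP.

How often such an estimate holds was counted on some computed cases of the class; for further cases it may hold less often.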